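`C[NH:2][CH:3]1[O:4][CH:9]1C.O=[CH2:5]`

C9-H5 and C5-N2 are the two bonds that have to form; C5-H5, N2-C3 and C9-O4 are the three that have to break. C3-O4 rises to a double bond. The starting pair is `C[NH:2][CH:3]1[O:4][CH:9]1C`, a three-membered ring of C3, O4 and C9 with a methylamino group on C3 and a methyl group on C9, and formaldehyde, `[CH2:5]=O`. H5 leaves C5 for C9, and N2 leaves C3 for C5. The ring opens to the aldehyde `CCC=O`, and the amide `CNC=O` is the second product. All of this belongs to one step, and at its saddle point the reacting atoms form a ring of six atoms.

Anyone planning around this step wants a barrier, and wants to know how far that figure differs from level to level. The saddle point and the minima on both sides were optimised at B3LYP-D3(BJ)/def2-SVP, and every other level here is a single point on those structures. What does the barrier come to for the structures as optimised, and what do the two single points give? The level is B3LYP-D3(BJ)/def2-SVP in the gas phase and the energies are given in electronic energy, unless something else is named; a barrier is counted from the separated molecules. For the step as drawn, the calculation finds a barrier in electronic energy above the separated molecules at B3LYP-D3(BJ)/def2-SVP in the gas phase that comes to 38.8 kcal/mol. The first single point gives a barrier in electronic energy above the separated molecules at B3LYP/def2-SVP//B3LYP-D3(BJ)/def2-SVP in the gas phase that comes to 44.9 kcal/mol. The second single point brings a barrier in electronic energy above the separated molecules at M06-2X/def2-TZVP//B3LYP-D3(BJ)/def2-SVP in the gas phase that comes to 54.2 kcal/mol.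

Now the two ends of the reaction. What separates the starting pair from the two products? The optimised structures come with a reaction energy in electronic energy between the separate, relaxed molecules of the two sides at B3LYP-D3(BJ)/def2-SVP in the gas phase that comes to -47.3 kcal/mol. The first single point has a reaction energy in electronic energy between the separate, relaxed molecules of the two sides at B3LYP/def2-SVP//B3LYP-D3(BJ)/def2-SVP in the gas phase that comes to -47.5 kcal/mol. The second has a reaction energy in electronic energy between the separate, relaxed molecules of the two sides at M06-2X/def2-TZVP//B3LYP-D3(BJ)/def2-SVP in the gas phase that comes to -41.1 kcal/mol.

Back to the barrier, and to the differences between levels. The first single point differs from the optimisation level by the dispersion term: at B3LYP-D3(BJ)/def2-SVP, in electronic energy, the D3(BJ) dispersion term lowers the barrier, counted from the separated molecules, by 6.1 kcal/mol. The second single point stands against the optimisation level as well: going from B3LYP-D3(BJ)/def2-SVP to M06-2X/def2-TZVP//B3LYP-D3(BJ)/def2-SVP, in electronic energy in the gas phase, raises the barrier, counted from the separated molecules, by 15.4 kcal/mol.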